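`C1COC([C:7]2=[CH:4][CH:9]=[CH:8][C@H:2]2[SiH3:1])O1`

Which of its two ring neighbours does the silyl group on C2 reach over the smaller barrier: C7, which carries the dioxolanyl group, or C8, which carries only hydrogen?

The starting structure is `C1COC([C:7]2=[CH:4][CH:9]=[CH:8][C@H:2]2[SiH3:1])O1`. Five carbons make up its central ring: C2, C7, C4, C9 and C8, going round. C2 is the one saturated ring carbon, and it holds the silyl group and a hydrogen. The two double bonds of the ring are C7-C4 and C9-C8. C7 and C8 are each bonded to C2, and each of them belongs to one of these double bonds. C7 also bears the dioxolanyl group, a five-membered ring of its own, joined through the carbon that stands between its two oxygens. The silyl group can go to either neighbour of C2, and the two rival paths come from that choice.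

Path 2 takes it to the substituted carbon: `C1COC([C:7]2=[CH:4][CH:9]=[CH:8][C@H:2]2[SiH3:1])O1>>C1COC([C@@:7]2([SiH3:1])[CH:2]=[CH:8][CH:9]=[CH:4]2)O1`. Si1-C2 breaks and Si1-C7 forms in the same step, giving `[SiH3:1][C:7]1(C2OCCO2)[CH:2]=[CH:8][CH:9]=[CH:4]1`, in which C7 holds both the silyl group and the dioxolanyl group. The double bonds of the ring shift in the same step. C2-C8 rises to a double bond, C4-C9 rises to a double bond, C7-C4 drops to a single bond and C9-C8 drops to a single bond.

Path 1 takes the silyl group the other way: `C1COC([C:7]2=[CH:4][CH:9]=[CH:8][C@H:2]2[SiH3:1])O1>>C1COC([C:7]2=[CH:2][C@H:8]([SiH3:1])[CH:9]=[CH:4]2)O1`. Si1-C2 breaks here too and Si1-C8 forms, giving `[SiH3:1][C@@H:8]1[CH:9]=[CH:4][C:7](C2OCCO2)=[CH:2]1`, in which C8 holds the silyl group and a hydrogen, and C7 remains a doubly bonded carbon that carries the dioxolanyl group. C2-C7 rises to a double bond, C9-C4 rises to a double bond, C8-C9 drops to a single bond and C4-C7 drops to a single bond.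

Three questions stand open. How far have the changing bonds come at each transition state? What barrier does each path show? And in what do the two transition states differ?

The charges are IAO charges and the bond orders are of Wiberg's kind, in the IAO basis, at B3LYP-D3(BJ)/def2-SVP. For the shift to C7, Si1-C7 has covered 47% of the way to its product bond order at the transition state of path 2, and Si1-C2 has covered 48% of the way to its product bond order. For the shift to C8, Si1-C8 has covered 54% of the way to its product bond order at the transition state of path 1, and Si1-C2 has covered 54% of the way to its product bond order. The transition state is central in both paths.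

The energies come next. The setting, unless another is named: electronic energy, ωB97M-V/def2-TZVP//B3LYP-D3(BJ)/def2-SVP, the gas phase, with a barrier measured from the reactant at its lowest located minimum. Both paths leave from `[SiH3][C@@H]1C=CC=C1C1OCCO1`, and in the calculation going from path 1 to path 2 lowers the barrier in electronic energy above the reactant at its lowest located minimum at ωB97M-V/def2-TZVP//B3LYP-D3(BJ)/def2-SVP in the gas phase by 1.3 kcal/mol, from 14.2 kcal/mol to 12.9 kcal/mol. Path 2 is favoured over path 1, of the paths computed. How do the two products compare with the reactant? The reaction energy in electronic energy between the reactant and the product, each at its lowest located minimum at ωB97M-V/def2-TZVP//B3LYP-D3(BJ)/def2-SVP in the gas phase on path 1, 1.5 kcal/mol, and that on path 2, 2.1 kcal/mol, are about the same.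

What sets the two transition states apart? One place to look is the bond that both paths break. The share of its change in bond order that Si1-C2 has made at the transition state of path 1, 54%, is larger than that at the transition state of path 2, 48%. The silyl group and the carbon it departs from are a second place to look: the two paths are about the same in the charge on Si1 and the charge on C2, all at the transition state. The receiving carbon is a different atom on each path, and the calculation has path 2 with C7 with a charge of -0.11 e at the transition state of path 2 and path 1 with C8 with a charge of -0.25 e at the transition state of path 1.

A second pair of barriers stands beside these: the barrier in electronic energy above the reactant at its lowest located minimum at B3LYP-D3(BJ)/def2-SVP in the gas phase on path 2, 14.5 kcal/mol, is lower than that on path 1, 16.2 kcal/mol.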